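`CN(C)C(=O)C[CH2:1][C:5](=O)[CH:3]=[N+:7]=[N-:6]`

On the left of the arrow, C3 bears one hydrogen and the diazo group, with N7 attached to it and N6 at the end, while its neighbour C5 is a ketone carbon whose other partner is the methylene carbon C1, and C1 is joined to a further methylene group that carries the dimethylamide group: `CN(C)C(=O)C[CH2:1][C:5](=O)[CH:3]=[N+:7]=[N-:6]>>CN(C)C(=O)C[CH2:1][CH:3]=[C:5]=O.[N:7]#[N:6]`. As drawn, from left to right, this step is a Wolff rearrangement. The reactant is one neutral molecule, a diazo ketone, with a formal positive charge on N7 and a formal negative charge on N6. The product side holds two molecules, a ketene and dinitrogen, and neither carries a formal charge. In the ketene, C3 stands between C1 and C5, and the oxygen is the one other partner of C5. C1-C5 breaks and C1-C3 forms as the new carbon-carbon bond: C1 passes from C5 to C3. C3-N7 breaks, and N7 and N6 leave as dinitrogen. C5-C3 rises to a double bond. N7-N6 is drawn double in the reactant and triple in dinitrogen. One set of geometries, optimised at B3LYP-D3(BJ)/def2-SVP, serves both levels; by reaction energy is meant the difference between the separate, relaxed molecules of the two sides; all energies are electronic energies in the gas phase. From B3LYP-D3(BJ)/def2-SVP to B3LYP-D3(BJ)/def2-TZVP this step's reaction energy goes from -20.5 kcal/mol to -25.6 kcal/mol: the reaction energy shifts by -5.1 kcal/mol. For this class (110 counted steps), the shift has its median at -5.9 kcal/mol; -6.4 kcal/mol to -5.3 kcal/mol holds eight of ten; this step is among those counted and lies over that span. On a further step of the class, take 5.9 kcal/mol off its reaction energy at B3LYP-D3(BJ)/def2-SVP to estimate the one at B3LYP-D3(BJ)/def2-TZVP, allowing 0.6 kcal/mol, as far as that span reaches from the median; the margin is on the shift between the two levels alone, not on how accurate either level is. Applied to this step, the rule turns -20.5 kcal/mol into -26.4 kcal/mol (less 5.9 kcal/mol); the value computed at B3LYP-D3(BJ)/def2-TZVP is -25.6 kcal/mol, 0.8 kcal/mol away, outside the margin.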